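You have two bonds to break in `CCC(=O)[C:1]1=[C:2](OC)[CH2:4][N:7]=[N:8][CH2:3]1>>CCC(=O)[C:1]([C:2](OC)=[CH2:4])=[CH2:3].[N:7]#[N:8]`, C4-N7 and C3-N8, and none to make between atoms that stand apart. As drawn, from left to right, this step is a retro-Diels-Alder loss of dinitrogen from a 3,6-dihydropyridazine to a diene. What is the reactant? It is a six-membered ring of C1, C2, C4, N7, N8 and C3, with one double bond between C1 and C2 and another between N7 and N8. What sits at the reacting atoms? C3 and C4 are methylene carbons: C3 links C1 to N8, and C4 links C2 to N7. C1 bears a propanoyl group through its carbonyl carbon, and C2 bears a methoxy group through its oxygen. How do the bonds between the remaining atoms change? C4-C2 rises to a double bond, and C1-C3 rises to a double bond. C2-C1 drops to a single bond, and N8-N7 rises to a triple bond. What comes out? You get two molecules: dinitrogen, made of N7 and N8, and a diene whose four-carbon chain runs C3, C1, C2, C4. A barrier is counted from the reactant at its lowest located minimum; the level is B3LYP-D3(BJ)/def2-SVP throughout, and the kind of energy is electronic; the structures are the gas-phase ones throughout, and a solvent model is laid on them in single-point calculations. The barrier of this step is 14.4 kcal/mol in a conductor-like polarizable continuum model of acetonitrile, 15.4 kcal/mol in the SMD (solvation model based on density) continuum model of acetonitrile; the shift with the change of model is +1.0 kcal/mol. Among the steps counted for the class, 345 in all, the shifts centre on a median of +0.7 kcal/mol, with eight of ten inside +0.5 kcal/mol to +0.9 kcal/mol; this step, itself counted, lies above that span. With a further step of the class in view, the barrier in the SMD model of acetonitrile is estimated as the one in the conductor-like model of acetonitrile plus 0.7 kcal/mol; that estimate has a margin of 0.2 kcal/mol, the span's greatest distance from the median; the margin is on the shift alone, not on how true either model is. For the step at hand, 14.4 kcal/mol plus 0.7 kcal/mol gives 15.1 kcal/mol, beside 15.4 kcal/mol computed in the SMD model of acetonitrile, so that 0.3 kcal/mol lies between the two, outside the margin; with nothing added the gap would be 1.0 kcal/mol.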